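Question: trace the step `CCc1cccc([C:7]#[N+:6][S-:2])c1.[CH:8]#[CH:5]>>CCc1cccc(-[c:7]2[n:6][s:2][cH:5][cH:8]2)c1` along its path from the reactant end to the product end.

At the reactant end of the path stand two partners. In `CCc1cccc([C:7]#[N+:6][S-:2])c1`, a benzene ring carries an ethyl group and, in the meta position to it, a chain of three atoms. C7 is joined to the ring and bound to N6 by a triple bond, and N6 is singly bound to S2. As drawn, N6 carries a formal positive charge and S2 a formal negative charge. The other partner, `[CH:8]#[CH:5]`, has two carbons, C8 and C5, joined by a triple bond, each with one hydrogen.

The product `CCc1cccc(-[c:7]2[cH:8][cH:5][s:2][n:6]2)c1` holds a five-membered ring with nitrogen and sulfur side by side, and the benzene ring hangs on that new ring. C7 and S2 are the two ends of the chain, and C8 and C5 are the two ends of the alkyne. Two bonds form, C7-C8 and S2-C5, and these close the ring. C7-N6 and C8-C5 are drawn as triple bonds on the left and as ring bonds on the right. C8 and C5 each keep their hydrogen, and the ethyl group appears unchanged on both sides.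

The step drawn here, read from left to right, is a 1,3-dipolar cycloaddition of a nitrile sulfide to an alkyne.

For all that comes next, the level is B3LYP-D3(BJ)/def2-SVP in the gas phase and the energies are given in electronic energy, unless something else is named; a barrier is counted from the complex of the two partners. In the same way, bond orders are Wiberg bond orders in the IAO basis and charges are IAO charges.

The atoms to look at are C7 and C8, and S2 and C5. 1% into the stretch of the path in which the bonds change, the electronic energy at B3LYP-D3(BJ)/def2-SVP in the gas phase stands at 9.2 kcal/mol above the complex of the two partners; C7-C8 is 2.59 Å long (bond order 0.07), S2-C5 is 2.94 Å long (0.08).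

Where does the transition state lie? The transition state comes at 22% of the stretch of the path in which the bonds change, and judged by how far the bond changes have come, the transition state is early.

How high does it stand? For this saddle point the calculation gives a barrier of 13.0 kcal/mol in electronic energy above the complex of the two partners at B3LYP-D3(BJ)/def2-SVP in the gas phase. Beside that value stands a barrier of 15.5 kcal/mol in electronic energy above the complex of the two partners at ωB97M-V/def2-TZVP//B3LYP-D3(BJ)/def2-SVP in the gas phase.

Do C7-C8 and S2-C5 change together or one after the other? At the transition state, C7-C8 and S2-C5 are about equally far along.

In how many stages does the path run? The path runs in one stage.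

The same four atoms, C7, C8, S2 and C5, are the ones to look at next. 26% into the stretch of the path in which the bonds change, the electronic energy at B3LYP-D3(BJ)/def2-SVP in the gas phase stands at 12.8 kcal/mol above the complex of the two partners; C7-C8 is 2.22 Å long (bond order 0.29), S2-C5 is 2.73 Å long (0.27).

At 26% of that stretch the path is not yet at its end: the energy there lies 88.3 kcal/mol above the minimum at the product end of the path. For the whole step the calculation gives a reaction energy in electronic energy between the minima at the two ends of the path at B3LYP-D3(BJ)/def2-SVP in the gas phase that comes to -75.5 kcal/mol.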